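On seeing `O1C(C)(C)C(=Cc2ccc(OC)cc12)C[C@]([NH+:7]1CCCC1)(OCC(F)(F)F)[O-:5].[c:3]1(cccc[nH:2]1)=[O:1]>>FC(CO[C@]([N:7]1CCCC1)([OH:5])CC1=Cc2c(OC1(C)C)cc(cc2)OC)(F)F.c1[n:2][c:3]([OH:1])ccc1`, the forecaster thought of the pyridone as a shuttle working at both ends. It reasoned that the ring hydrogen H2 would go to the alkoxide O5. The forecaster expected the carbonyl oxygen O1 to take the ammonium hydrogen H7 from N7.

What must change between the two sides? In the substrate, N7 bears H7 and a positive charge, and O5 bears a negative charge on the neighbouring carbon. In the pyridone, H2 sits on N2, and O1 is a carbonyl oxygen on C3. In the products, O5 carries the former H2 and O1 carries the former H7, so O5-H2 and H7-O1 form, and N7-H7 and N2-H2 break. O1-C3 falls to a single bond.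

In kind, the step is a proton relay through 2-pyridone that turns a zwitterionic tetrahedral adduct into the neutral form.

What barrier should such a step have? In the gas phase, the forecaster judged the charge-separated adduct very unfavourable. The alkoxide should be highly basic, and the ammonium should be a strong acid. Neutralising both charges should release a great deal of energy, and the forecaster reasoned that this release should hold the barrier down.

What should the transition state look like? The forecaster argued that the alkoxide's pull on H2 would be the stronger driving force. The forecaster pictured H2 in flight at the saddle point, stretched from N2. The ring nitrogen N2 should then develop anionic character, and that charge should make O1 more basic toward H7. The forecaster expected H7 to remain nearer N7 than O1, with a short contact to O1.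

How high is the step? Barriers start from the reactant-side minimum, as gas-phase electronic energy; at the start of the path the molecules lie together as a single complex. The neural network potential OrbMol v2 gave both geometries and energies. For the step as a whole, the computation yields a 0.0 kcal/mol reaction energy, from start to end of the path, with the products together as one complex. At this level, and from complex to complex, the large release of energy that the forecaster expected does not appear. The climb itself comes out as a barrier of 3.9 kcal/mol; the blind forecast of 3.0 kcal/mol for the barrier lay 0.9 kcal/mol too low. One arrangement and conformer of the partners was followed, and a lower one may exist.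

What do the bonds look like at the transition state? Bond orders are Wiberg values, computed with GFN2-xTB. Around H2, the calculation shows an N2-H2 bond order of 0.36 in the transition state and an O5-H2 bond order of 0.50. Around H7, the same structure has an N7-H7 bond order of 0.72 and an H7-O1 bond order of 0.17. The carbon-oxygen bond of the pyridone shows an O1-C3 bond order of 1.39.

And the lengths around H2? The optimised reactants have N2-H2 at 1.06 Å at the path's reactant end, and the saddle point has an N2-H2 separation of 1.35 Å in the transition state. The guess of 1.30 Å for N2-H2 ended up 0.05 Å too short. On the receiving oxygen, the saddle point shows O5-H2 measuring 1.15 Å in the transition structure, and the product shows an O5-H2 distance of 0.99 Å at the end of the path.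

And the lengths around H7? The optimised reactants have an N7-H7 separation of 1.04 Å at the path's reactant end, and the saddle point has N7-H7 measuring 1.08 Å in the transition structure. N2-H2 at the saddle point, 1.35 Å, is longer than N7-H7, 1.08 Å. The product shows H7-O1 of length 1.02 Å at the path's product end, and the saddle point shows an H7-O1 separation of 1.53 Å in the transition structure. The guess of 1.45 Å for H7-O1 came out 0.08 Å too short. The potential aims to copy ωB97M-V in def2-TZVPD. A correction fitted to DFT on steps of this kind lowered the energy of the saddle point by three tenths of a kcal/mol. Zero-point energy is not part of the electronic energies, and a hydrogen moves in this step.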